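`COC(=O)[C:6]#[N+:3][N-:8]C.S=[C:9]=[N:4]c1ccccc1`

Two bonds have to be made, C6-N4 and N8-C9, and as drawn none has to be broken outright: `COC(=O)[C:6]#[N+:3][N-:8]C.S=[C:9]=[N:4]c1ccccc1>>COC(=O)[c:6]1[n:3][n:8](C)[c:9](=S)[n:4]1-c1ccccc1`. As drawn, from left to right, this step is a 1,3-dipolar cycloaddition of a nitrile imine to an isothiocyanate. This way round at the carbon-nitrogen double bond is one of several ways in which these two partners could add: at either double bond of the isothiocyanate group, and either way round at each; calculation alone does not settle which way such partners take in an experiment.

Look at what each partner brings. The first carries the ester group on C6 and a methyl group on N8, with the formal plus charge on N3 and the formal minus charge on N8. The second brings a phenyl group on N4 and a sulfur on C9, and that sulfur stays on C9 in the product. The chain C6, N3, N8 is closed by N4 and C9, so the product has a ring of five atoms.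

At the saddle point the reacting atoms form a ring of five atoms. That saddle point and the minima on both sides were optimised at B3LYP-D3(BJ)/def2-SVP, and every other level here is a single point on those structures. How high is the barrier at that level? How far does the number shift at the other levels? Read every energy as electronic energy at B3LYP-D3(BJ)/def2-SVP in the gas phase unless the sentence names something else, and every barrier as measured from the separated molecules.

The first single point keeps the same basis set and swaps the method: from B3LYP-D3(BJ)/def2-SVP to PBE0-D3(BJ)/def2-SVP//B3LYP-D3(BJ)/def2-SVP the barrier, counted from the separated molecules, falls by 1.6 kcal/mol; both barriers are in electronic energy in the gas phase. The second keeps that method and swaps the basis set: from B3LYP-D3(BJ)/def2-SVP to PBE0-D3(BJ)/def2-TZVP//B3LYP-D3(BJ)/def2-SVP the barrier, counted from the separated molecules, rises by 3.8 kcal/mol; both barriers are in electronic energy in the gas phase. The third swaps both: from B3LYP-D3(BJ)/def2-SVP to ωB97X-D/6-311+G(d,p)//B3LYP-D3(BJ)/def2-SVP the barrier, counted from the separated molecules, rises by 5.3 kcal/mol; both barriers are in electronic energy in the gas phase.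

Now for the barriers themselves: on the geometries optimised at B3LYP-D3(BJ)/def2-SVP, the saddle point's and those of the minima on both sides, the barrier in electronic energy above the separated molecules in the gas phase comes to 8.2 kcal/mol at B3LYP-D3(BJ)/def2-SVP, 6.6 kcal/mol at PBE0-D3(BJ)/def2-SVP, 12.0 kcal/mol at PBE0-D3(BJ)/def2-TZVP and 13.5 kcal/mol at ωB97X-D/6-311+G(d,p).

What about the energy of the whole step, from the two starting molecules to the ring? The calculation starts with a reaction energy between the separate, relaxed molecules of the two sides, in electronic energy at B3LYP-D3(BJ)/def2-SVP in the gas phase that comes to -74.6 kcal/mol. Next comes a reaction energy between the separate, relaxed molecules of the two sides, in electronic energy at PBE0-D3(BJ)/def2-SVP//B3LYP-D3(BJ)/def2-SVP in the gas phase that comes to -84.5 kcal/mol. Then there is a reaction energy between the separate, relaxed molecules of the two sides, in electronic energy at PBE0-D3(BJ)/def2-TZVP//B3LYP-D3(BJ)/def2-SVP in the gas phase that comes to -77.4 kcal/mol. Last comes a reaction energy between the separate, relaxed molecules of the two sides, in electronic energy at ωB97X-D/6-311+G(d,p)//B3LYP-D3(BJ)/def2-SVP in the gas phase that comes to -78.7 kcal/mol.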